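Look at the starting molecule, `N[C@H]1COC1=O`, and read its labels from `N[C@@H:5]1[C:9](=O)[O:2][CH2:3]1`. You have a ring of four atoms as drawn: C5, C9, O2 and C3. What sits on them? C5 carries the amino group and a hydrogen. C9 is the carbonyl carbon, with its oxygen outside the ring, and it is joined to the ring oxygen O2. C3 is a methylene group between O2 and C5.

Now look at the two products, `[CH2:3]=[O:2]` and `N[CH:5]=[C:9]=O`. Which bonds must go? C5-C3 breaks, and O2-C9 breaks. That cuts the molecule into two fragments. What happens to the two ring bonds that stay? C3-O2 rises to a double bond, which leaves the methylene carbon and the ring oxygen as one fragment. C5-C9 rises to a double bond as well, and the amino group stays on C5 in the other fragment. At the saddle point the reacting atoms form a ring of four atoms. The whole step reads `N[C@@H:5]1[C:9](=O)[O:2][CH2:3]1>>[O:2]=[CH2:3].N[CH:5]=[C:9]=O`.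

The saddle point and the minima on both sides of it were optimised at B3LYP-D3(BJ)/def2-SVP. The other levels are single points on those geometries. So here are the questions for today. How high is the barrier of this step? And what does each of the other levels do to that number?

You need a convention for the energies: what follows is electronic energy at B3LYP-D3(BJ)/def2-SVP in the gas phase wherever nothing else is named, with each barrier counted from the minimum at the reactant end of the path.

Take the shifts one level at a time. Begin with the level that keeps the basis set of the optimisation: in electronic energy in the gas phase, the change from B3LYP-D3(BJ)/def2-SVP to B3LYP/def2-SVP//B3LYP-D3(BJ)/def2-SVP moves the barrier, counted from the minimum at the reactant end of the path, by 0.2 kcal/mol, which counts as about the same. Then turn to the level of the other name: in electronic energy in the gas phase, the change from B3LYP-D3(BJ)/def2-SVP to ωB97M-V/def2-TZVP//B3LYP-D3(BJ)/def2-SVP raises the barrier, counted from the minimum at the reactant end of the path, by 7.5 kcal/mol.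

With the shifts in hand, you can look at the barriers themselves, in the same order of levels. For the cleavage of this ring, with the saddle point and the minima on both sides kept as optimised at B3LYP-D3(BJ)/def2-SVP, the barrier in electronic energy above the minimum at the reactant end of the path in the gas phase comes to 51.3 kcal/mol at B3LYP-D3(BJ)/def2-SVP, 51.5 kcal/mol at B3LYP/def2-SVP and 58.7 kcal/mol at ωB97M-V/def2-TZVP.

What about the energy between the two ends of the path? At the geometry's own level the calculation gives a reaction energy in electronic energy between the minima at the two ends of the path at B3LYP-D3(BJ)/def2-SVP in the gas phase that comes to 37.5 kcal/mol. Next comes a reaction energy in electronic energy between the minima at the two ends of the path at B3LYP/def2-SVP//B3LYP-D3(BJ)/def2-SVP in the gas phase that comes to 36.4 kcal/mol. The remaining single points yield a reaction energy in electronic energy between the minima at the two ends of the path at ωB97M-V/def2-TZVP//B3LYP-D3(BJ)/def2-SVP in the gas phase that comes to 39.8 kcal/mol.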